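I start with what the forecaster had in hand. It could see the structures and the bonds that change. It could see the level and the medium too. It could see no number of the calculation. I put myself in the same place and read the reaction as drawn: `CO[C:5](=[CH2:3])[O:6][CH2:1][C:2]([Si](C)(C)C)=[CH2:8]>>CO[C:5]([CH2:3][CH2:8][C:2]([Si](C)(C)C)=[CH2:1])=[O:6]`.

As drawn, from left to right, this step is a Claisen-type [3,3]-sigmatropic rearrangement of an allyl vinyl or allyl aryl ether, sulfide or amine.

I walk along the left side. C5 carries the methoxy group. C5 is double-bonded to C3 and single-bonded to O6. O6 is joined to C1, and C1 is joined to C2. C2 carries the trimethylsilyl group and is double-bonded to C8. Counting from C3 through C5, O6, C1 and C2 to C8 gives six atoms. Now the right side. C3 and C8 are joined, O6 is the carbonyl oxygen on C5, and C2 is double-bonded to C1. That fixes the bookkeeping. One bond forms, C3-C8. One bond breaks, O6-C1. C5-O6 rises to a double bond and C3-C5 drops to a single bond. C1-C2 rises to a double bond and C2-C8 drops to a single bond.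

Now the forecaster's reasoning. The forecaster pictured O6-C1 breaking while C3-C8 closed in a single cyclic transition state. The forecaster reasoned that the methoxy group on C5 would donate into the forming carbonyl. It reasoned that this should lower the barrier and let bond breaking run ahead of bond forming. The trimethylsilyl group on C2 was expected to perturb the barrier only slightly. The forecaster reasoned that the step would release energy, so the forming bond should lie before its midpoint. The breaking bond should already be substantially stretched at that point. The forecaster judged the overall position central, with one bond advanced and the other partly made. The forecaster guessed a barrier and a length for each of the two bonds.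

Now I turn to the calculation, and I take the path itself. The path has a single stage. A ring of six reacting atoms stands at the saddle point, and its shape is the chair.

Next, the breaking bond. The computed path opens with O6-C1 measuring 1.44 Å at the reactant end of the path. The saddle point then has O6-C1 measuring 1.83 Å at the transition state. The forecast of 2.00 Å for O6-C1 proved 0.17 Å too long.

I move to the forming bond. In the calculation its end point is C3-C8 measuring 1.55 Å at the product end of the path. Its distance at the saddle point is C3-C8 measuring 2.43 Å at the transition state. The forecast of 2.30 Å for C3-C8 proved 0.13 Å too short, which counts as a hit.

Lengths are one ruler, and bond orders are another. The bond orders are of Wiberg's kind, in the IAO basis and the charges are IAO charges, at B3LYP-D3(BJ)/def2-SVP. The two bonds drawn as forming and breaking come out with a bond order of 0.28 for C3-C8 at the transition state and a bond order of 0.50 for O6-C1. Two further bonds carry a bond order of 1.30 for C5-O6 and a bond order of 1.30 for C1-C2. The remaining pair stands at a bond order of 1.49 for C3-C5 and a bond order of 1.58 for C2-C8.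

How far along is the change? For the forming bond, C3-C8 has made 28% of its change in bond order. For the breaking bond, O6-C1 has made 45% of its change in bond order. Then the pair as a whole: the two forming and breaking bonds have made 36% of their change in bond order on average. The blind forecast that the transition state would be central does not hold: this is an early transition state.

I check the atoms next. The two ends of the breaking bond show a charge of -0.37 e on O6 at the reactant end of the path and a charge of -0.04 e on C1. The same two atoms then stand at a charge of -0.43 e on O6 at the transition state and a charge of -0.09 e on C1. The two ends of the forming bond show a charge of -0.39 e on C3 at the reactant end of the path and a charge of -0.26 e on C8. That pair then stands at a charge of -0.36 e on C3 at the transition state and a charge of -0.21 e on C8.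

Energy is all I have left. What follows is electronic energy at PBE0-D3(BJ)/def2-SVP on geometries from B3LYP-D3(BJ)/def2-SVP in the gas phase, with each barrier counted from the reactant at its lowest located minimum, wherever nothing else is named. The whole step comes out with a reaction energy of -36.6 kcal/mol between the reactant and the product, each at its lowest located minimum, in electronic energy at PBE0-D3(BJ)/def2-SVP//B3LYP-D3(BJ)/def2-SVP in the gas phase. For the height of the pass, the calculation has a barrier that comes to 22.1 kcal/mol above the reactant at its lowest located minimum, in electronic energy at PBE0-D3(BJ)/def2-SVP//B3LYP-D3(BJ)/def2-SVP in the gas phase. The blind forecast of 24.0 kcal/mol for the barrier in electronic energy above the reactant at its lowest located minimum at PBE0-D3(BJ)/def2-SVP//B3LYP-D3(BJ)/def2-SVP in the gas phase proved 1.9 kcal/mol too high, which counts as a hit.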